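The forecaster saw the drawn reaction, `COC(=O)C[NH2+:3][BH3-:7].C[C:2](C(F)(F)F)=[O:5]>>COC(=O)C[NH:3][BH2:7].C[C@@H:2](C(F)(F)F)[OH:5]`, and the bonds that change in it, and it saw no number from the calculation.

The step drawn here, read from left to right, is a transfer of two hydrogens from an amine borane to a carbonyl group.

Partner A is `[BH3-:7][NH2+:3]CC(=O)OC`, which bears N3, H3, B7 and H7, and partner B is `C[C:2](=[O:5])C(F)(F)F`, which bears C2 and O5. On the drawing, N3 carries a formal positive charge and B7 a formal negative one. A methylene group links N3 to the ester group. C2 bears a methyl group and a trifluoromethyl group, and it is double-bonded to O5. H7 moves from B7 to C2, and H3 moves from N3 to O5. H3-O5 and H7-C2 form, H3-N3 and B7-H7 break, and C2-O5 drops to a single bond.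

What should the transition state look like? The forecaster reasoned that the trifluoromethyl group would pull electron density from C2 and would make that carbon strongly electrophilic. It expected the hydride transfer to be the leading event and the proton transfer to be the lagging one.

How far should each hydrogen have travelled at that point? B7-H7 should be well stretched, and the new H7-C2 bond should already be substantially formed. The forecaster thought that H3 would have moved only a little and would still sit essentially on N3. The forecaster concluded that the transition state would be central overall, because the hydride would be well on its way while the proton would have barely moved.

How high should the barrier be? The forecaster argued that bringing two molecules together would cost entropy, and that the activated ketone should keep the electronic part of the barrier down. The forecaster judged that the ester group near N3 would slightly weaken the hydridic character of the hydrogens on boron and would slightly raise the acidity of the hydrogens on nitrogen. These two effects should roughly cancel for the barrier.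

So how high is the climb? Unless something else is named, an energy here is a free energy (harmonic, 1 atm) at ωB97M-V/def2-TZVP on geometries from B3LYP-D3(BJ)/def2-SVP in the gas phase, and a barrier is counted from the separated molecules. For this step the calculation arrives at a barrier in free energy (harmonic, 1 atm) above the separated molecules at ωB97M-V/def2-TZVP//B3LYP-D3(BJ)/def2-SVP in the gas phase that comes to 15.4 kcal/mol. The blind forecast of 21.0 kcal/mol for the barrier in free energy (harmonic, 1 atm) above the separated molecules at ωB97M-V/def2-TZVP//B3LYP-D3(BJ)/def2-SVP in the gas phase was 5.6 kcal/mol too high.

What does the whole step give back? It comes with a reaction energy in free energy (harmonic, 1 atm) between the separate, relaxed molecules of the two sides at ωB97M-V/def2-TZVP//B3LYP-D3(BJ)/def2-SVP in the gas phase that comes to -23.3 kcal/mol. And how many stages lie between the two ends? The path runs in one stage.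

What does it cost the two molecules to reach the top? The electronic distortion energy of partner A at B3LYP-D3(BJ)/def2-SVP in the gas phase, 16.9 kcal/mol, is larger than that of partner B, 14.6 kcal/mol. Against these costs stands an electronic interaction energy of -36.1 kcal/mol between the two distorted partners at the transition state at B3LYP-D3(BJ)/def2-SVP in the gas phase.

In which direction does charge pass between the partners? Among the frontier orbitals, the gap from the HOMO of partner B to the LUMO of partner A at B3LYP-D3(BJ)/def2-SVP, 7.2 eV, is larger than the gap from the HOMO of partner A to the LUMO of partner B at B3LYP-D3(BJ)/def2-SVP, 5.7 eV. Bond orders are Wiberg bond orders in the IAO basis and charges are IAO charges, at B3LYP-D3(BJ)/def2-SVP. In these terms, partner A has given up 0.30 e of charge at the transition state, and partner B has taken up 0.30 e of charge at the transition state. The atom B7 is seen with -0.36 e on B7 at the reactant end of the path and -0.17 e on B7 at the transition state. The atom O5 is seen with -0.38 e on O5 at the reactant end of the path and -0.53 e on O5 at the transition state.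

Where do the two hydrogens stand in the geometry? The target for H7 is an H7-C2 distance of 1.11 Å at the product end of the path. The optimised structure has an H7-C2 distance of 1.41 Å at the transition state. The forecast of 1.48 Å for H7-C2 was 0.07 Å too long, which counts as a hit.

On the side of H3 the starting value is an H3-N3 distance of 1.03 Å at the reactant end of the path. The computed geometry carries an H3-N3 distance of 1.11 Å at the transition state. The forecast of 1.08 Å for H3-N3 was 0.03 Å too short, which counts as a hit.

The other two distances in that structure complete the picture of the four-bond exchange, with an H3-O5 distance of 1.44 Å and a B7-H7 distance of 1.36 Å.

How far has each bond come? The bond order of H3-O5 at the transition state, 0.24, is smaller than that of H7-C2, 0.39. The bond order of H3-N3 at the transition state, 0.64, is larger than that of B7-H7, 0.53. The two heavy-atom bonds of the exchange show a C2-O5 bond order of 1.41 at the transition state and a B7-N3 bond order of 0.89. H7-C2 has made 42% of its change in bond order, and H3-O5 has made 27% of its change in bond order. B7-H7 has made 46% of its change in bond order, and H3-N3 has made 26% of its change in bond order. At the transition state, B7-H7 is further along than H3-N3. On average the four forming and breaking bonds stand at 35% of their change in bond order at the transition state. The calculation also reports a synchronicity of 0.83 at the transition state.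

As to where the saddle point stands along the path, the blind forecast that the transition state would be central does not hold: the saddle point is early.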